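Read the groups off the drawing: a methyl ester group, a formyl group and a methyl group stand on the carbons of a bicycle, `COC(=O)[C:1]1=[CH:5][C@H:3]2[C:7](=O)[O:4][C@@H:11]1[C:10](C=O)=[C:8]2C>>COC(=O)[c:1]1[cH:5][cH:3][c:8](C)[c:10](C=O)[cH:11]1.O=[C:7]=[O:4]`.

As drawn, from left to right, this step is a retro-Diels-Alder loss of carbon dioxide from the bicyclic adduct of a 2-pyrone and an alkyne.

What is the reactant? Two bridgehead carbons, C3 and C11, each bearing one hydrogen, are joined by three bridges of two atoms each. One bridge is a lactone unit: C7 carries the carbonyl oxygen and is bonded to C3, and O4 is bonded to C11. Another bridge is the double bond C5-C1, where C5 bears a hydrogen and is bonded to C3, while C1 bears the methyl ester group and is bonded to C11. The third bridge is the double bond C8-C10, where C8 bears the methyl group and is bonded to C3, while C10 bears the formyl group and is bonded to C11.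

What has to change? Two bonds break, C3-C7 and C11-O4, and they are what ties the lactone bridge to the carbon skeleton. That bridge comes off as carbon dioxide, in which O4-C7 rises to a double bond. What is new in the other product? The six carbons C1, C5, C3, C8, C10 and C11 now make up a benzene ring: C3-C5, C3-C8, C1-C11 and C11-C10 gain double-bond character, and C3 and C11 are ring carbons bearing one hydrogen each.

In this class one molecule passes through the saddle point; its barriers here are measured from the reactant at its lowest located minimum, at B3LYP-D3(BJ)/def2-SVP, gas phase, on that level's own geometries and harmonic frequencies.

Vibrations keep half a quantum each even at absolute zero: the zero-point energy; its change on the way to the saddle point goes into the barrier.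

This step's barrier is 15.0 kcal/mol in electronic energy and 12.9 kcal/mol with zero-point energy: a correction of -2.1 kcal/mol.

356 steps counted for the class: a median correction of -1.7 kcal/mol, four in five between -1.9 kcal/mol and -1.5 kcal/mol; this step's correction lies under that range.

To estimate a further step of this class, take 1.7 kcal/mol off its electronic barrier and expect to be within 0.2 kcal/mol, as for at least four in five counted steps.

Here: 15.0 kcal/mol less 1.7 kcal/mol leaves 13.3 kcal/mol, against 12.9 kcal/mol computed: 0.4 kcal/mol apart, outside the margin.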